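Which bonds change in the step `C[C:6][O:3]C.C[SiH:9](C)c1cccnc1>>C[C@@H:6]([O:3]C)[Si:9](C)(C)c1cccnc1`, and what stands at the reacting atoms of each molecule on its two sides? The bonds to be made are C6-Si9 and C6-H9, and the bond to be broken is Si9-H9. The step drawn here, read from left to right, is an insertion of a singlet carbene into the Si-H bond of a hydrosilane. The left side holds two molecules. One is the carbene `C[C:6][O:3]C`, methoxy(methyl)carbene, whose reacting atom C6 is a divalent carbon with two bonds as drawn and no hydrogen. The oxygen O3 of its methoxy group is bonded directly to C6. The other is the hydrosilane `C[SiH:9](C)c1cccnc1`, dimethyl(pyridyl)silane, in which Si9 carries H9 as its sole hydrogen, along with two methyl groups and a six-membered pyridine ring. That ring is joined to Si9 through the carbon meta to the ring nitrogen. The right side holds one molecule, `C[O:3][C@H:6](C)[Si:9](C)(C)c1cccnc1`, a silane with a methoxyethyl group on Si9. Both new bonds end at C6, which has four bonds here: to Si9, to the former H9, to O3 and to a methyl carbon. These four are different groups, and the drawing fixes C6 as a stereocentre of one configuration. Si9 now has C6 where H9 stood. Each reaction energy is the difference between the separate, relaxed molecules of the two sides: what the product side has, less what the reactant side has; the class is one in which two molecules become one; energies, geometries and harmonic frequencies alike come from B3LYP-D3(BJ)/def2-SVP, gas phase; 298.15 K, every species an ideal gas at 1 atm. The electronic reaction energy of this step, -77.4 kcal/mol, becomes -58.6 kcal/mol in free energy: the correction amounts to +18.8 kcal/mol. +14.1 kcal/mol is the entropy term by itself: two freely moving molecules have become one, which trades translation and rotation for vibration; zero-point energy and thermal enthalpy make up the other +4.7 kcal/mol of the correction. Across all classes, over 22,021 computed steps in which two molecules become one (none larger than 28 non-hydrogen atoms), the corrections have their median at +18.1 kcal/mol; +16.1 kcal/mol to +19.7 kcal/mol holds four in five; a step of an unknown class can go by this: add 18.1 kcal/mol to its electronic reaction energy, give or take 2.0 kcal/mol. That margin comes from the classes counted, most of them cycloadditions, and does not hold for every class: many steps that join two molecules add only about 15 kcal/mol. Set apart as this class, 39 counted steps show a median correction of +16.8 kcal/mol, with +15.1 kcal/mol to +18.3 kcal/mol for four in five; the step told here stands over that range. To estimate the reaction energy in free energy of a further step of this class, add 16.8 kcal/mol to its electronic reaction energy and allow 1.7 kcal/mol (how far that range reaches from its median); neither margin says how accurate a reaction energy is at this level: each measures the spread of the correction. This step by the coarser rule: -59.3 kcal/mol, against -58.6 kcal/mol from the calculation, a gap of 0.7 kcal/mol, inside that rule's margin of 2.0 kcal/mol. The class's rule yields -77.4 kcal/mol plus 16.8 kcal/mol, that is -60.6 kcal/mol, and leaves 2.0 kcal/mol to the computed -58.6 kcal/mol: outside the class's margin of 1.7 kcal/mol; on this step the rule by the count of molecules is the closer of the two.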